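`C[C@H:1]1[CH:9]=[C:4](OC(F)(F)F)[CH2:3][S:8]1(=O)=O>>C/[CH:1]=[CH:9]/[C:4](OC(F)(F)F)=[CH2:3].O=[S:8]=O`

`CC(=O)OC[C:4]1=[CH:9][C@H:1](C)[S:8](=O)(=O)[CH2:3]1>>CC(=O)OC[C:4](/[CH:9]=[CH:1]/C)=[CH2:3].O=[S:8]=O`

The two reactions drawn here belong to one class: read from left to right, each is a cheletropic loss of sulfur dioxide from a 3-sulfolene to a diene.

Same in both: a five-membered ring of one sulfur and four carbons, with two oxygens on the sulfur, one ring double bond and one methyl group on a ring carbon. Now the labels. In the trifluoromethoxy member and the acetoxymethyl member alike, S8 sits between C1 and C3, C1 carries the methyl group, and the ring double bond is C9-C4. Two bonds break, C1-S8 and C3-S8, and no bond forms. C1-C9 rises to a double bond, C4-C3 rises to a double bond, and C9-C4 drops to a single bond. The one difference is the group on C4. The trifluoromethoxy member has its group bonded to C4 through oxygen; the acetoxymethyl member has its group bonded to C4 through a methylene carbon. C4 is in neither breaking bond. It sits next to C3, one end of a breaking bond, and its bonds to C9 and C3 both change order. The products are sulfur dioxide, made of S8 and its two oxygens, and an open-chain diene running C1, C9, C4, C3, with the methyl group on C1, a methylene end at C3 and the varied group on the inner carbon C4.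

The numbers compared are barriers at B3LYP-D3(BJ)/def2-SVP in the gas phase; gaps of 1.0 kcal/mol or less are left uncalled; one set of geometries, from B3LYP-D3(BJ)/def2-SVP, serves both kinds of energy, and the harmonic frequencies come from there too; for either member a barrier is the height above the reactant at its lowest located minimum; for the free energies every molecule counts as an ideal gas at 1 atm and 298.15 K.

For the trifluoromethoxy member the barrier in electronic energy is 18.8 kcal/mol, for the acetoxymethyl member it is 16.2 kcal/mol: the acetoxymethyl member has the lower one, by 2.6 kcal/mol.

In free energy, the trifluoromethoxy member has a barrier of 15.8 kcal/mol and the acetoxymethyl member one of 15.0 kcal/mol: the two lie 0.8 kcal/mol apart, too close to call.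

The trifluoromethoxy member's barrier moves by -3.0 kcal/mol from electronic energy to free energy, the acetoxymethyl member's by -1.2 kcal/mol; with its sign, as the acetoxymethyl member's barrier less the trifluoromethoxy member's, the gap reads -2.6 kcal/mol and then -0.8 kcal/mol: a move of 1.8 kcal/mol.

Taking the counted pairs of the class together, 397 pairs of 293 reactions, by size, the median move is 2.5 kcal/mol for a barrier and 0.4 kcal/mol for a gap, and eight gaps of ten move by 1.2 kcal/mol or less; where the gap is called in electronic energy, in 225 pairs, the order holds in free energy in 179, turns in none and is too close to call in 46; this pair is one of those counted.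

Turning to a further pair of the class, the gap in electronic energy stands for the gap in free energy, give or take 1.2 kcal/mol in eight cases of ten; a barrier by itself moves by 2.5 kcal/mol in the median, at least twice as far as a gap (0.4 kcal/mol); what is counted is how the change of the kind of energy carries through a pair, not the error of the harmonic treatment.

Here the gap moves by 1.8 kcal/mol and so lies beyond the 1.2 kcal/mol that eight of ten keep; the pair's order, called in electronic energy, comes too close to call in free energy.

How often such an estimate holds was counted on some computed cases of the class; for further cases it may hold less often.

B3LYP-D3(BJ)/def2-SVP puts the electronic barriers too low: on the same geometries ωB97M-V/def2-TZVP gives 32.3 kcal/mol for the trifluoromethoxy member and 30.7 kcal/mol for the acetoxymethyl member.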